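Notes to self: azide plus alkyne, one group swapped. One azide is `CS(=O)(=O)[N:2]=[N+:3]=[N-:4]`, with a methylsulfonyl group on N2; the other is `Fc1ccc([N:2]=[N+:3]=[N-:4])cc1`, with a 4-fluorophenyl group on N2. The partner in both is `CC(C)[C:7]#[C:6]C`, with a methyl group on C6 and an isopropyl group on C7. Those two alkyl groups are all that the triple bond carries. Drawn for the methylsulfonyl member, the step is `CS(=O)(=O)[N:2]=[N+:3]=[N-:4].CC(C)[C:7]#[C:6]C>>CC(C)[c:7]1[n:4][n:3][n:2](S(C)(=O)=O)[c:6]1C`, and for the 4-fluorophenyl member it is `Fc1ccc([N:2]=[N+:3]=[N-:4])cc1.CC(C)[C:7]#[C:6]C>>CC(C)[c:7]1[n:4][n:3][n:2](-c2ccc(F)cc2)[c:6]1C`. Two bonds form, N2-C6 and N4-C7, and the product ring has five atoms: N2, N3, N4, C7 and C6. The swapped group sits directly on a reacting atom, N2, and the rest of the pair is identical.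

What should one group on N2 do to the barrier? The forecaster reasoned that an alkyne with alkyl groups alone would donate into the empty orbital of the azide. It reasoned that a sulfonyl group should pull density out of the azide and bring that orbital down. The forecaster expected the 4-fluorophenyl ring to withdraw only weakly, and it expected bending of the azide to cost that ring some conjugation with N2. The forecaster thought that the sulfonyl nitrogen would have no such conjugation to give up. The forecaster concluded that the methylsulfonyl member should have the clearly lower barrier, with a stronger orbital interaction and a smaller distortion penalty.

Energies are given in electronic energy at ωB97M-V/def2-TZVP//B3LYP-D3(BJ)/def2-SVP in the gas phase and a barrier is counted from the separated molecules, unless something else is named. The blind forecast that the methylsulfonyl member would have the lower barrier holds: the barrier in electronic energy above the separated molecules at ωB97M-V/def2-TZVP//B3LYP-D3(BJ)/def2-SVP in the gas phase for the 4-fluorophenyl member, 20.2 kcal/mol, is higher than that for the methylsulfonyl member, 18.7 kcal/mol. As for the size, the blind forecast of 3.0 kcal/mol for the gap by which the methylsulfonyl member would lie below the other, both barriers taken in electronic energy above the separated molecules at ωB97M-V/def2-TZVP//B3LYP-D3(BJ)/def2-SVP in the gas phase, came out 1.5 kcal/mol too large, which counts as a hit. Across the pair, the barrier in electronic energy above the separated molecules at ωB97M-V/def2-TZVP//B3LYP-D3(BJ)/def2-SVP in the gas phase of the 4-fluorophenyl member lies 1.5 kcal/mol above that of the methylsulfonyl member.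

Now the transition states, bond by bond, beginning with the two bonds that form. In the methylsulfonyl member, N2-C6 at the transition state of the methylsulfonyl member, 2.32 Å, is longer than N4-C7, 2.11 Å. Then the same two bonds in the 4-fluorophenyl member: N2-C6 at the transition state of the 4-fluorophenyl member, 2.31 Å, is longer than N4-C7, 2.10 Å. A note for the charges: charges are IAO charges and bond orders are Wiberg bond orders in the IAO basis, at B3LYP-D3(BJ)/def2-SVP. Set side by side, the two members are about the same in the N2-C6 distance, the N4-C7 distance and the charge on C7, all at the transition state. The transition state is early in both members.

N2 carries the swapped group, and its charge comes next. The charge on N2 at the transition state of the 4-fluorophenyl member, -0.20 e, is more positive than that at the transition state of the methylsulfonyl member, -0.50 e. C6 is the alkyne atom that bonds to N2. The charge on C6 at the transition state of the methylsulfonyl member, 0.02 e, is more positive than that at the transition state of the 4-fluorophenyl member, -0.02 e. N4 stands at the other end of the azide, with N3 between it and N2. The charge on N4 at the transition state of the methylsulfonyl member, -0.11 e, is more positive than that at the transition state of the 4-fluorophenyl member, -0.15 e.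

For the end of the step, the reaction energy in electronic energy between the separate, relaxed molecules of the two sides at ωB97M-V/def2-TZVP//B3LYP-D3(BJ)/def2-SVP in the gas phase for the 4-fluorophenyl member, -70.7 kcal/mol, is lower than that for the methylsulfonyl member, -65.6 kcal/mol. Last note on the pair: the barrier in electronic energy above the separated molecules at B3LYP-D3(BJ)/def2-SVP in the gas phase for the methylsulfonyl member, 12.4 kcal/mol, is lower than that for the 4-fluorophenyl member, 14.2 kcal/mol.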